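What happens in this step, `CCC/[C:7]([CH:5]=[C:8](C)[CH3:9])=[N:1]\C>>CCC/[C:7](=[CH:5]/[C:8](C)=[CH2:9])[NH:1]C`, and what barrier belongs to it?

Begin with the groups on the reactant, `CCC/[C:7]([CH:5]=[C:8](C)[CH3:9])=[N:1]\C`. N1 bears a methyl group and is double-bonded to C7. C7 bears a propyl group and a single bond to C5, a carbon with one hydrogen of its own. C5 is double-bonded to C8, and C8 bears two methyl groups. One of these is C9, a carbon with three hydrogens, H9 among them.

As drawn, from left to right, this step is a [1,5] sigmatropic shift of hydrogen from a methyl group, cis to the imine carbon and facing the lone pair of nitrogen, to the nitrogen of a 1-azadiene, giving a dienamine.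

Now follow the bonds along the chain of reacting atoms. H9 travels from C9 to N1: the H9-C9 bond breaks and the H9-N1 bond forms. In the same step C9-C8 rises to a double bond, C8-C5 drops to a single bond, C5-C7 rises to a double bond, and C7-N1 drops to a single bond. The product is `[CH2:9]=[C:8](C)/[CH:5]=[C:7](/CCC)[NH:1]C`. Its N1 now bears the former H9, the methyl group and C7, and its C9 is a methylene end with two hydrogens.

The geometries come from B3LYP-D3(BJ)/def2-SVP; the barriers, electronic energies in the gas phase, count from the reactant at its lowest located minimum. This step's barrier is 23.6 kcal/mol at B3LYP/def2-SVP and 23.1 kcal/mol at B3LYP-D3(BJ)/def2-SVP: it moves by -0.5 kcal/mol. In its class the 193 steps computed alike have a median move of -0.7 kcal/mol; eight of ten are found in the span from -1.4 kcal/mol to -0.4 kcal/mol: this step lies inside that span. The class's median added to the barrier at B3LYP/def2-SVP estimates the barrier at B3LYP-D3(BJ)/def2-SVP for a next step computed alike, 0.7 kcal/mol being the allowance: of the steps counted, eight of ten or more bear that out. With no median added, this step's two barriers, 23.6 kcal/mol and 23.1 kcal/mol, are 0.5 kcal/mol apart; with the median added the sum reads 22.9 kcal/mol and misses by 0.2 kcal/mol: within the allowance. This step is one of the 193 steps counted.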